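`C([NH:7][C@@H:2]1[C@@H:8]([C:5](=O)OC)[CH2:4][CH2:3][CH2:1][CH2:6]1)(=O)/C=C/c1ccccc1`

A: The carbon ring C8-C4-C3-C1-C6-C2 is the part that folds in `C([NH:7][C@@H:2]1[C@@H:8]([C:5](=O)OC)[CH2:4][CH2:3][CH2:1][CH2:6]1)(=O)/C=C/c1ccccc1`.

B: The step is a cyclohexane ring moving out of its chair.

A: No bond forms or breaks, and start and end share one drawing. Only the turning about the ring bonds changes.

B: What hangs on the ring?

A: The groups sit on the neighbouring carbons C8 and C2, joined by the ring bond C8-C2. C8 holds a methyl ester through its carbonyl carbon C5. C2 holds the amide nitrogen N7, and the carbonyl on that nitrogen leads through an alkene to a phenyl ring.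

B: The remaining ring carbons, C4, C3, C1 and C6, are plain methylene groups, and each of C8 and C2 keeps one hydrogen.

A: The source of both geometries and energies is OrbMol v2, which is a neural network potential.

B: The drawing leaves the ring's shape open. Which chair does the walk begin in, and where does the ring go?

A: The chair is the one in which C5 on C8 is equatorial and N7 on C2 is equatorial. From the chair the ring moves to a twist-boat.

B: How deeply is the ring puckered along the way?

A: At the transition state the ring's puckering amplitude comes to 0.61 Å; it is 0.58 Å in the chair and 0.80 Å in the twist-boat.

B: And what level of theory stands behind the energies?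

A: The potential stands in for ωB97M-V in def2-TZVPD.

B: Where do we set the zero?

A: Values are gas-phase electronic energy, measured from the starting form.

B: Then the ring crosses an 11.4 kcal/mol barrier.

A: The barrier is that of one initial conformer.

B: Where does the step finish on that scale?

A: The step ends 6.6 kcal/mol above its start.

B: The twist-boat then faces 4.8 kcal/mol for the reverse step.

A: Other ways out of this chair, and the other chair, were not computed.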